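What the forecaster had in this case were the structures, the bonds that change, the level, the medium and the question asked; it had no number from the calculation. The step is drawn as `CC(=O)c1ccc(/[CH:7]=[CH:1]\[CH2:2][O:5][C:9]#[N:3])cc1>>CC(=O)c1ccc([C@H:7]([CH:1]=[CH2:2])[N:3]=[C:9]=[O:5])cc1`. The step drawn here, read from left to right, is a [3,3]-sigmatropic rearrangement of an allylic cyanate or thiocyanate to an isocyanate or isothiocyanate. Read from the drawing, O5 of the reactant is bonded to C2 on one side and to the cyano carbon C9 on the other, and C9 carries N3 by a triple bond. C2 is a methylene end joined to C1, and C1 is doubly bonded to C7, which bears the aryl ring with its para acetyl group. In the product N3 sits on C7, C1 and C2 share the double bond, and N3, C9 and O5 make up the isocyanate group. N3-C7 forms and O5-C2 breaks in the same step, while C9-O5 rises to a double bond, N3-C9 drops to a double bond and C1-C7 drops to a single bond. The reacting atoms form a ring of six atoms at the transition state.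

The forecaster reasoned that the cyanate oxygen would be a good leaving group and that the isocyanate would be strongly stabilized. The forecaster concluded that the transition state should lie early on the path. An early saddle point would have O5-C2 only moderately stretched and N3-C7 still long. The forecaster pictured the aryl group on C7 stabilizing partial positive charge at the allyl terminus, which would favor a loose arrangement. The forecaster expected N3-C7 to be noticeably longer than O5-C2. The forecaster judged that shifts of this kind should run easily near room temperature. The para acetyl group was expected to raise the barrier a little, and the forecaster thought the effect would stay small with the charge spread over the whole allyl fragment. The forecaster inferred a barrier from these two considerations.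

In the calculation, the first distance to ask about is the breaking bond. The optimised structures have O5-C2 at 1.48 Å at the reactant end of the path and O5-C2 at 2.05 Å at the transition state. The forecast of 2.05 Å for O5-C2 is exactly the calculated value and counts as a hit. The forming bond is the next distance. The computed geometry places N3-C7 at 1.44 Å at the product end of the path and N3-C7 at 2.54 Å at the transition state. The forecast of 2.35 Å for N3-C7 is 0.19 Å shorter than the calculated value.

By bond order is meant the Wiberg bond order in the IAO basis, by charge the IAO charge, at B3LYP-D3(BJ)/def2-SVP. In those terms the saddle point carries an O5-C2 bond order of 0.33 at the transition state and an N3-C7 bond order of 0.14. O5-C2 has covered 61% of the way to its product bond order, and N3-C7 has covered 14% of the way to its product bond order. The two forming and breaking bonds have made 38% of their change in bond order on average. The blind forecast that the transition state would be early holds: this is an early transition state. Within the cyanate arm the same point shows a C9-O5 bond order of 1.51 at the transition state and an N3-C9 bond order of 2.40. Along the allyl fragment it shows a C2-C1 bond order of 1.42 and a C1-C7 bond order of 1.50. The path has a single stage.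

That leaves the energetics. The level is ωB97X-D/def2-TZVP//B3LYP-D3(BJ)/def2-SVP in the gas phase and the energies are given in free energy (harmonic, 1 M), unless something else is named; a barrier is counted from the minimum at the reactant end of the path. The overall step comes with a reaction energy of -27.9 kcal/mol in free energy (harmonic, 1 M) between the minima at the two ends of the path at ωB97X-D/def2-TZVP//B3LYP-D3(BJ)/def2-SVP in the gas phase. The climb to the saddle point comes out as a 19.4 kcal/mol barrier in free energy (harmonic, 1 M) above the minimum at the reactant end of the path at ωB97X-D/def2-TZVP//B3LYP-D3(BJ)/def2-SVP in the gas phase. The blind forecast of 23.0 kcal/mol for the barrier in free energy (harmonic, 1 M) above the minimum at the reactant end of the path at ωB97X-D/def2-TZVP//B3LYP-D3(BJ)/def2-SVP in the gas phase lies 3.6 kcal/mol over the calculated value.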